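Exam question: when `C=CCN=[N+]=[N-]` meets `C/C=C/[N+](=O)[O-]`, what barrier does each of the two ring closures show, and in what do their transition states differ?

The answer starts at the fork. Both paths begin from the same two molecules, `C=CC[N:9]=[N+:2]=[N-:5]` and `C/[CH:3]=[CH:6]/[N+](=O)[O-]`. In the azide, N9 carries the allyl group, N2 stands in the middle and N5 is the terminal nitrogen. In the alkene, C3 carries the methyl group and C6 carries the nitro group. Each path forms two bonds between these partners, and the paths differ in which nitrogen meets which carbon.

On the path called nitro-bearing carbon at terminal nitrogen, drawn as `C=CC[N:9]=[N+:2]=[N-:5].C/[CH:3]=[CH:6]/[N+](=O)[O-]>>C=CC[N:9]1[N:2]=[N:5][C@@H:6]([N+](=O)[O-])[C@@H:3]1C`, N9-C3 and N5-C6 form. On the path called nitro-bearing carbon at substituted nitrogen, drawn as `C=CC[N:9]=[N+:2]=[N-:5].C/[CH:3]=[CH:6]/[N+](=O)[O-]>>C=CC[N:9]1[N:2]=[N:5][C@@H:3](C)[C@@H:6]1[N+](=O)[O-]`, N9-C6 and N5-C3 form. On both, C3-C6 and N9-N2 drop to single bonds, and the double bond of the allyl group stands unchanged on both sides of the arrow. Each product, `C=CC[N:9]1[N:2]=[N:5][C@@H:6]([N+](=O)[O-])[C@@H:3]1C` and `C=CC[N:9]1[N:2]=[N:5][C@@H:3](C)[C@@H:6]1[N+](=O)[O-]`, is a ring of five atoms. The carbon with the nitro group is bonded to N5 in the one ring and to N9 in the other, and the carbon with the methyl group takes the remaining place.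

Four questions are open. How far along the path do the transition states stand? How high is each barrier? Where do the two transition states part in charge? How do the two products compare in reaction energy?

The bond orders are of Wiberg's kind, in the IAO basis and the charges are IAO charges, at B3LYP-D3(BJ)/def2-SVP. On the position along the path, the transition state is early in both paths.

Energies come next. Unless something else is named, an energy here is an electronic energy at ωB97M-V/def2-TZVP on geometries from B3LYP-D3(BJ)/def2-SVP in the gas phase and a barrier is counted from the separated molecules. In the calculation, going from the nitro-bearing carbon at terminal nitrogen path to the nitro-bearing carbon at substituted nitrogen path raises the barrier in electronic energy above the separated molecules at ωB97M-V/def2-TZVP//B3LYP-D3(BJ)/def2-SVP in the gas phase by 3.4 kcal/mol, from 15.7 kcal/mol to 19.1 kcal/mol. Between the two orientations, the nitro-bearing carbon at terminal nitrogen path is favoured over the nitro-bearing carbon at substituted nitrogen path, of the paths computed.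

The two transition states can now stand side by side. The two paths are about the same in the mean share of their change in bond order that the two forming bonds have made, the charge on N9 and the synchronicity, all at the transition state. The atom to look at next is the terminal nitrogen, N5, which forms a new bond on each path. Here, the charge on N5 at the transition state of the nitro-bearing carbon at terminal nitrogen path, -0.14 e, is more positive than that at the transition state of the nitro-bearing carbon at substituted nitrogen path, -0.17 e.

The alkene carbons come next, and there the computed structure has -0.05 e on C3 at the transition state of the nitro-bearing carbon at terminal nitrogen path beside -0.15 e on C6. The rival transition state has -0.11 e on C3 at the transition state of the nitro-bearing carbon at substituted nitrogen path beside -0.08 e on C6.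

At the end of each path stands one of the two rings drawn above. For these rings, the reaction energy in electronic energy between the separate, relaxed molecules of the two sides at ωB97M-V/def2-TZVP//B3LYP-D3(BJ)/def2-SVP in the gas phase on the nitro-bearing carbon at substituted nitrogen path, -33.5 kcal/mol, is lower than that on the nitro-bearing carbon at terminal nitrogen path, -29.6 kcal/mol.

A last comparison returns to the barriers: the barrier in electronic energy above the separated molecules at B3LYP-D3(BJ)/def2-SVP in the gas phase on the nitro-bearing carbon at substituted nitrogen path, 11.5 kcal/mol, is higher than that on the nitro-bearing carbon at terminal nitrogen path, 8.7 kcal/mol.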